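`FC(F)(F)[C:2]([CH:1]=[CH2:6])=[CH2:3].O=[N+]([O-])[C:5]1=[CH:7]CCC1`

The ring in which the bonds change has six atoms, C6, C1, C2, C3, C5 and C7, in the step `FC(F)(F)[C:2]([CH:1]=[CH2:6])=[CH2:3].O=[N+]([O-])[C:5]1=[CH:7]CCC1>>O=[N+]([O-])[C@:5]12CCC[C@H:7]1[CH2:6][CH:1]=[C:2](C(F)(F)F)[CH2:3]2`. The step drawn here, read from left to right, is a Diels-Alder reaction. The ring that holds the reacting double bond sits under the diene's two inner atoms, and the group on that ring's reacting carbon points away from them. Here partner A is `[CH2:6]=[CH:1][C:2](=[CH2:3])C(F)(F)F`, which bears C1, C2, C3 and C6, and partner B is `O=[N+]([O-])[C:5]1=[CH:7]CCC1`, which bears C5 and C7. C6 and C3 are the two methylene ends of partner A, C1 and C2 are its inner atoms, and C5 and C7 are the two carbons of the double bond in partner B. The trifluoromethyl group stands on C2, the nitro group on C5, and C7 carries one hydrogen. Two new bonds form, C6-C7 and C3-C5. In the same step C1-C2 rises to a double bond, while C6-C1, C2-C3 and C7-C5 each drop to a single bond.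

How far apart are the atoms of each new bond at the transition state, and how far has each bond come? The optimised saddle point, with a single imaginary frequency of 445i cm-1, has C6-C7 at 2.17 Å and C3-C5 at 2.39 Å at the transition state. For comparison, the new bonds come to a C6-C7 distance of 1.55 Å at the product end of the path and a C3-C5 distance of 1.55 Å. By bond order is meant the Wiberg bond order in the IAO basis, by charge the IAO charge, at B3LYP-D3(BJ)/def2-SVP. The new bonds carry a C6-C7 bond order of 0.38 at the transition state and a C3-C5 bond order of 0.26. The three bonds drawn double in the partners stand at a C6-C1 bond order of 1.52, a C2-C3 bond order of 1.55 and a C7-C5 bond order of 1.42. The bond between the inner atoms of partner A has a C1-C2 bond order of 1.30. Across the ring, the two forming bonds have made 33% of their change in bond order on average, with a synchronicity of 0.83 at the transition state. The saddle point is early, and along the path the bonds change in one stage.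

Which partner gives electrons? Partner A has given up 0.07 e of charge at the transition state, and partner B has taken up 0.07 e of charge at the transition state. Among the frontier orbitals, the gap from the HOMO of partner A to the LUMO of partner B at B3LYP-D3(BJ)/def2-SVP, 4.8 eV, is smaller than the gap from the HOMO of partner B to the LUMO of partner A at B3LYP-D3(BJ)/def2-SVP, 6.1 eV.

What does it cost to bend each partner into shape, and how high is the barrier? Unless something else is named, barriers are counted from the separated molecules and given in electronic energy, in the gas phase, at PBE0-D3(BJ)/def2-TZVP//B3LYP-D3(BJ)/def2-SVP. For the bending, the electronic distortion energy of partner A at B3LYP-D3(BJ)/def2-SVP in the gas phase, 16.6 kcal/mol, is larger than that of partner B, 10.9 kcal/mol. Between the bent partners the calculation finds an electronic interaction energy of -20.6 kcal/mol between the two distorted partners at the transition state at B3LYP-D3(BJ)/def2-SVP in the gas phase. The step itself has a barrier of 10.3 kcal/mol above the separated molecules, in electronic energy at PBE0-D3(BJ)/def2-TZVP//B3LYP-D3(BJ)/def2-SVP in the gas phase. Its end point lies at a reaction energy of -51.9 kcal/mol between the separate, relaxed molecules of the two sides, in electronic energy at PBE0-D3(BJ)/def2-TZVP//B3LYP-D3(BJ)/def2-SVP in the gas phase.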